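`CC(C)(C)c1cc[c:4]([CH2:2][N:3]([C:5](C)=[O:1])[c:6]2ccc(C(=O)NO)cc2)cc1`

Beside the bond C5-N3 of molecule A, `CC(C)(C)c1cc[c:4]([CH2:2][N:3]([C:5](C)=[O:1])[c:6]2ccc(C(=O)NO)cc2)cc1`, the carbonyl carbon C5 carries a methyl group and O1, while N3 carries two arms. The methylene C2 leads through C4 into a benzene ring with a tert-butyl group at its far end, and C6 belongs to a benzene ring that ends in a hydroxamic acid.

Molecule B, `C[C:7]([N:8]([CH2:9]c1ccccc1OCc1ccccc1)[c:10]1ccc2[nH]c(CN)nc2c1)=[O:11]`, also has an acetyl group on its nitrogen, with O11 and a methyl group on C7. On N8 stand the methylene C9 of a benzyl group, whose ring holds a benzyloxy group at the ortho position, and C10 of a benzimidazole with an aminomethyl group on its other ring.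

In molecule C, `Cc1[nH][c:17]([C:12](=[O:13])[N:15]([CH:14]2CC2)[c:16]2nc3ccc(C(=O)O)cc3s2)c(Cl)c1Cl`, a pyrrole takes the place of that methyl group: C17 of the ring joins C12, which also holds O13, and the pyrrole bears two chlorines and a methyl group. Its nitrogen N15 holds C14 of a cyclopropyl ring and C16 of a benzothiazole with a carboxylic acid on the benzene ring.

In all three the nitrogen bonds to three carbons, one of them in an aromatic ring. In each the step is a turn around the bond from carbon to nitrogen in an N-aryl amide. How do the three barriers rank? The source of both geometries and energies is the neural network potential OrbMol v2. The account follows the carbonyl oxygen in each drawing and asks which nitrogen substituent stands beside it.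

In the first minimum C2 of molecule A stands on the side of O1, and in the second minimum C6 does. In the first minimum C5-N3 of molecule A is 1.37 Å, at the saddle point 1.44 Å, in the second minimum 1.39 Å. The group joined through C2-C4 of molecule A turns as well, and the group joined through N3-C6 of molecule A turns as well. OrbMol v2 was trained to match ωB97M-V/def2-TZVPD. The side of O11 of molecule B is held by C9 in the first minimum and by C10 in the second minimum. C7-N8 of molecule B moves from 1.37 Å through 1.44 Å at the transition state to 1.37 Å. N8-C9 of molecule B turns as well on the way, and a turn about N8-C10 of molecule B comes with the motion. One transition state was found per molecule, and more may exist. C16 and C14 of molecule C trade places: C16 is on the side of O13 in the first minimum, C14 in the second minimum. At the saddle point C12-N15 of molecule C comes to 1.44 Å; it is 1.38 Å in the first minimum and 1.39 Å in the second minimum. A turn about C17-C12 of molecule C comes with the motion. With the geometries in hand, the energies follow.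

The scale is gas-phase electronic energy, from the first minimum. The calculation returns a climb of 14.3 kcal/mol to the saddle point for molecule A and a barrier of 6.9 kcal/mol for molecule C. It also assigns a barrier of 20.4 kcal/mol for molecule B. A single starting conformer stands behind each barrier. The step of molecule A ends 1.5 kcal/mol above its start, and counted from the start, the final form of molecule B is 5.5 kcal/mol higher. Ranked by rising barrier: molecule C, molecule A, molecule B. The end of molecule C lies 3.8 kcal/mol above the start. These molecules differ in more than the groups beside the axis.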